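Start with the groups on the drawing of the step, `CO[C@@H:4]1[CH:3]=[C:5](C(F)(F)F)[O:8]1>>CO/[CH:4]=[CH:3]/[C:5](C(F)(F)F)=[O:8]`: a methoxy group sits on C4, a trifluoromethyl group sits on C5, and C3, bonded to both of these carbons, carries one hydrogen. As drawn, from left to right, this step is a four-electron ring opening of a 2H-oxete.

The reactant, `CO[C@@H:4]1[CH:3]=[C:5](C(F)(F)F)[O:8]1`, is a four-membered ring holding one oxygen atom and one carbon-carbon double bond. The product, `CO/[CH:4]=[CH:3]/[C:5](=[O:8])C(F)(F)F`, is an open chain: an enol ether at one end and a trifluoromethyl ketone at the other. O8-C4 breaks, and the ring is gone with it. No new pair of atoms is joined on the product side; each remaining change lies between atoms already bonded in the reactant. C3-C4 rises to a double bond. C5-C3 drops to a single bond. O8-C5 rises to a double bond, and O8, a ring oxygen on the left, is the carbonyl oxygen of the ketone on the right. C4 carries two oxygens in the reactant, O8 and the methoxy oxygen, and the methoxy oxygen alone in the product. C4 is also drawn as a stereocentre in the reactant, and that stereocentre is gone on the product side. In its place stands a drawn alkene geometry: the methoxy group on C4 and the ketone carbon C5 on C3 are trans across C3-C4.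

For both reaction energies the reactant side's energy is taken off the product side's: a difference between the reactant and the product, each at its lowest located minimum; in this class one molecule becomes another; energies, geometries and harmonic frequencies alike come from B3LYP-D3(BJ)/def2-SVP, gas phase. This step's reaction energy: -32.5 kcal/mol in electronic energy, -32.4 kcal/mol with zero-point energy; the correction is +0.1 kcal/mol. Zero-point energy is what vibrations hold even at absolute zero; as many molecules leave as entered, and what changes is how stiff the vibrations are. Leaving the class aside and counting all 14,077 computed steps in which one molecule becomes another, none larger than 26 non-hydrogen atoms, the corrections have their median at 0.0 kcal/mol; -0.9 kcal/mol to +1.8 kcal/mol holds four in five; for any such step of a class not counted here the electronic reaction energy stands as the estimate; margin 1.8 kcal/mol. Among 319 counted steps of this class the median correction is -0.5 kcal/mol; -0.9 kcal/mol to -0.2 kcal/mol holds four in five; this step lies over that range. For a further step of the class: take 0.5 kcal/mol off its electronic reaction energy to obtain the one with zero-point energy; margin 0.4 kcal/mol (how far that range reaches from its median); neither margin says how accurate a reaction energy is at this level: each measures the spread of the correction. This step by the coarser rule: -32.5 kcal/mol unchanged, against -32.4 kcal/mol from the calculation, a gap of 0.1 kcal/mol, inside that rule's margin of 1.8 kcal/mol. Worked with the class's median, -32.5 kcal/mol less 0.5 kcal/mol comes to -33.0 kcal/mol, 0.6 kcal/mol from the computed -32.4 kcal/mol, outside the class's margin of 0.4 kcal/mol; the nearer estimate is the coarser one.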